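In the nitrile imine `c1ccc([N-:6][N+:2]#[CH:7])cc1` a phenyl group sits on N6, which carries the formal negative charge. Its neighbour N2 carries the formal positive charge, and N2 is drawn with a triple bond to C7, a carbon that bears a single hydrogen. In the alkene `CS(=O)(=O)[C:5](C)=[CH2:8]` the doubly bonded carbon C5 bears a methyl group and a methylsulfonyl group and has no hydrogen, while its partner C8 is a methylene end. The right-hand side of the reaction is `CS(=O)(=O)[C@:5]1(C)[CH:7]=[N:2][N:6](c2ccccc2)[CH2:8]1`, a neutral molecule with a five-membered ring. The step drawn here, read from left to right, is a 1,3-dipolar cycloaddition of a nitrile imine to an alkene. Two bonds form, C7-C5 and N6-C8. The carbon of the nitrile imine therefore attaches to the carbon that holds the sulfonyl group, and the nitrogen that holds the phenyl group attaches to the methylene end. C5-C8 drops to a single bond. C7-N2 stands as a double bond on the right-hand side, and C7 keeps its hydrogen. C5 keeps its methyl and methylsulfonyl groups and is drawn as a stereocentre in the ring.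

Throughout, the level is B3LYP-D3(BJ)/def2-SVP in the gas phase, the energies are given in electronic energy and a barrier is counted from the complex of the two partners, unless something else is named. Bond orders are Wiberg bond orders in the IAO basis. The path has a single stage. Where on the path does the transition state lie? The transition state is reached at 35% of the stretch of the path in which the bonds change. The bonds to watch there are C7-C5 and N6-C8: once 35% of the stretch of the path in which the bonds change lies behind, the electronic energy at B3LYP-D3(BJ)/def2-SVP in the gas phase has come to 7.0 kcal/mol above the complex of the two partners; C7-C5 measures 2.29 Å (bond order 0.26), N6-C8 measures 2.36 Å (0.24). How far along their change do the two forming bonds stand at this point? At the transition state the two forming bonds stand, on average, at 25% of their change in bond order; under 40% counts as early and over 60% as late, so it is early; the per cent of the stretch measures something else, the place on the way. How high is the climb to the transition state? The calculation gives a 7.0 kcal/mol barrier in electronic energy above the complex of the two partners at B3LYP-D3(BJ)/def2-SVP in the gas phase. Beside it stands an 8.6 kcal/mol barrier in electronic energy above the complex of the two partners at ωB97M-V/def2-TZVP//B3LYP-D3(BJ)/def2-SVP in the gas phase.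

Then C7-C5 and N6-C8 come back into view: once 100% of the stretch of the path in which the bonds change lies behind, the electronic energy at B3LYP-D3(BJ)/def2-SVP in the gas phase has come to 40.1 kcal/mol below the complex of the two partners; C7-C5 measures 1.54 Å (bond order 0.96), N6-C8 measures 1.64 Å (0.90). At 100% of that stretch the path is not yet at its end: the energy there lies 14.6 kcal/mol above the minimum at the product end of the path. For the step as drawn, the computed balance is a reaction energy that comes to -54.7 kcal/mol in electronic energy between the minima at the two ends of the path at B3LYP-D3(BJ)/def2-SVP in the gas phase.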